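`[H]/N=[C:6](\[C:3](N)=[C:9](C)C)[NH:1]C`

The ring of reacting atoms at the saddle point holds four atoms, N1, C6, C3 and C9, and the reaction as drawn is `[H]/N=[C:6](\[C:3](N)=[C:9](C)C)[NH:1]C>>[H]/N=[C:6]1\[C-:3](N)[C:9](C)(C)[N@@H+:1]1C`. What changes in this step is this: a carbon-nitrogen bond forms and a carbon-carbon double bond becomes a single bond; the class of this step holds steps that start from one molecule, taken from a public data set and computed anew, that share one pattern of such changes with it. In the steps of one class the same bonds change and the same ones share an atom; the members have at most 10 non-hydrogen atoms.

What is the reactant? It is one open-chain, neutral molecule. At its centre stands C6, which carries a doubly bonded nitrogen with one hydrogen on it and is joined by single bonds to N1 and C3. N1 bears one hydrogen and a methyl group. C3 bears an amino group and is joined by a double bond to C9, and C9 carries two methyl groups.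

Which atoms meet? N1 and C9 are separated in the reactant by C6 and C3, and they are the two ends of the chain of reacting atoms. The new bond N1-C9 forms between them.

What happens to the double bond? C3-C9 drops to a single bond. No bond breaks in the drawing.

What is new in the product? It has a four-membered ring of three carbons and one nitrogen. N1 now has four bonds, to C6, C9, its methyl group and its hydrogen, and bears a formal positive charge. C3 bears a formal negative charge next to its amino group. C9 now has four single bonds.

The two barriers are taken from the minimum at the reactant end of the path; one level serves throughout, B3LYP-D3(BJ)/def2-SVP, for geometries and harmonic frequencies too; free energies are for an ideal gas at 1 atm, 298.15 K; in this class one molecule passes through the saddle point. To reach a free energy of activation the electronic barrier is corrected for zero-point energy, for thermal enthalpy and, through minus the temperature times its change, for entropy. This step's barrier goes from 61.6 kcal/mol in electronic energy to 60.8 kcal/mol in free energy: by -0.8 kcal/mol. 77 of this class's steps give a median correction of -1.3 kcal/mol; their middle four fifths span -2.6 kcal/mol to 0.0 kcal/mol; the step told here lies inside that range. With only the electronic barrier of a further step in hand: take off 1.3 kcal/mol, keep 1.3 kcal/mol as margin; at least four of five counted steps lay inside. On this step the rule predicts 60.3 kcal/mol, the calculation finds 60.8 kcal/mol, 0.5 kcal/mol away, inside the margin.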